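`N#C[C:2]1=[C:6](C#N)[C@@H:1]2[CH2:9][CH2:10][C@H:5]1[CH:8]=[C:11]2OC(F)(F)F`

A cyano group stands on C6 and a trifluoromethoxy group on C11, both one bond from the reacting atom C1, and a second cyano group stands on C2, one bond from the reacting atom C5, in the reaction as drawn: `N#C[C:2]1=[C:6](C#N)[C@@H:1]2[CH2:9][CH2:10][C@H:5]1[CH:8]=[C:11]2OC(F)(F)F>>N#C[c:2]1[c:6](C#N)[cH:1][c:11](OC(F)(F)F)[cH:8][cH:5]1.[CH2:9]=[CH2:10]`. As drawn, from left to right, this step is a retro-Diels-Alder loss of an alkene from a bicyclooctadiene to an arene. The left side is the single molecule `N#C[C:6]1=[C:2](C#N)[C@@H:5]2[CH:8]=[C:11](OC(F)(F)F)[C@H:1]1[CH2:9][CH2:10]2`. C1 and C5 are its two bridgehead carbons, each with one hydrogen, and both are stereocentres as drawn. Three two-carbon bridges run between them. One is the saturated pair C9 and C10, each a methylene carbon. The other two each hold a drawn double bond, C6-C2 and C8-C11. The right side holds two molecules. One is the arene `N#C[c:2]1[cH:5][cH:8][c:11](OC(F)(F)F)[cH:1][c:6]1C#N`, with a six-membered ring and no stereocentre. The other is ethene, `[CH2:9]=[CH2:10]`, made of C9 and C10. Two bonds break, C1-C9 and C5-C10. No pair of atoms unbonded in the reactant is bonded on the product side. C10-C9 rises to a double bond. C1-C6, C1-C11, C2-C5 and C5-C8, single as drawn in the reactant, gain double-bond character as ring bonds of the arene. C6-C2 and C8-C11, double as drawn in the reactant, are ring bonds of the arene as well. In the arene the trifluoromethoxy group on C11 stands para to the cyano group on C2, and the two cyano groups stand on adjacent ring carbons. A reaction energy here is the product side's energy less the reactant side's, taken between the separate, relaxed molecules of the two sides; everything here is at B3LYP-D3(BJ)/def2-SVP in the gas phase, the geometries and harmonic frequencies too; throughout this class one molecule becomes two; 298.15 K, every species an ideal gas at 1 atm. This step has an electronic reaction energy of 4.7 kcal/mol; in free energy it stands at -12.5 kcal/mol: a correction of -17.2 kcal/mol. By itself the entropy term is -13.7 kcal/mol: each of the two products has translation and rotation of its own, where the one reactant had a single share; beside the entropy term stands -3.5 kcal/mol of zero-point energy and thermal enthalpy. Across all classes, over 8,144 computed steps in which one molecule becomes two (none larger than 24 non-hydrogen atoms), the corrections centre on a median of -15.1 kcal/mol, with four in five between -17.1 kcal/mol and -13.3 kcal/mol; a step of an unknown class can go by this: take 15.1 kcal/mol off its electronic reaction energy, give or take 2.0 kcal/mol. The margin is too narrow for some kinds of splitting, though, which take off about 18 kcal/mol. Among 149 counted steps of this class the median correction is -16.5 kcal/mol; -17.0 kcal/mol to -15.8 kcal/mol holds four in five; this step's own correction lies under that range. With the class known, take 16.5 kcal/mol off a further step's electronic reaction energy to get the one in free energy, with a margin of 0.7 kcal/mol, that range's farthest reach from its median; the two margins come from how far the corrections scatter; the error of the level itself is in neither. The coarser rule, worked on this step, gives -10.4 kcal/mol where the calculation has -12.5 kcal/mol: 2.1 kcal/mol apart, outside the coarser rule's margin of 2.0 kcal/mol. By the class's rule the estimate is 4.7 kcal/mol less 16.5 kcal/mol, or -11.8 kcal/mol: a gap of 0.7 kcal/mol to the computed -12.5 kcal/mol, inside that rule's margin of 0.7 kcal/mol; here the class's rule comes nearer; since the class's margin is the longer side of the class's range, a step beyond the end nearer the median can still lie inside that margin.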